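Start with `C[N+:7](=[CH2:3])[N-:5]C(=O)C(F)(F)F`. N7 carries a methyl group and a positive formal charge and is double-bonded to the methylene end C3, while N5 carries a negative formal charge and a trifluoroacetyl group. N7 and N5 are bonded to each other, so C3 and N5 are the two ends of a three-atom unit. The other molecule, `Cl[C:1]#[CH:6]`, is a terminal alkyne with chlorine on C1 and hydrogen on C6.

In `C[N:7]1[CH2:3][CH:6]=[C:1](Cl)[N:5]1C(=O)C(F)(F)F`, C3-C6 and N5-C1 are new bonds, and these close a five-membered ring of N7, C3, C6, C1 and N5. C3-N7 drops to a single bond. C6-C1, a triple bond as drawn on the left, stands as a double bond in the ring, with the chlorine on C1. The methyl group stays on N7 and the trifluoroacetyl group on N5.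

As drawn, from left to right, this step is a 1,3-dipolar cycloaddition of an azomethine imine to an alkyne.

How high is the saddle point on the way to that ring? How much energy does the whole step release? And how far do those two numbers differ from one level to another?

The saddle point and the minima on both sides were optimised at B3LYP-D3(BJ)/def2-SVP in the gas phase, and every other level in these notes is a single point on those geometries. Unless something else is named, an energy here is an electronic energy at B3LYP-D3(BJ)/def2-SVP in the gas phase, and a barrier is counted from the separated molecules. For the saddle point, the calculation finds a barrier in electronic energy above the separated molecules at B3LYP-D3(BJ)/def2-SVP in the gas phase that comes to 7.5 kcal/mol. The full step, from the two molecules to the ring, comes out with a reaction energy of -62.4 kcal/mol in electronic energy between the separate, relaxed molecules of the two sides at B3LYP-D3(BJ)/def2-SVP in the gas phase.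

Now the single points, one after another. What is the barrier at the first of them? The first single point gives a barrier in electronic energy above the separated molecules at B3LYP/6-31G(d)//B3LYP-D3(BJ)/def2-SVP in the gas phase that comes to 13.8 kcal/mol. Going from B3LYP-D3(BJ)/def2-SVP to B3LYP/6-31G(d)//B3LYP-D3(BJ)/def2-SVP, in electronic energy in the gas phase, raises the barrier, counted from the separated molecules, by 6.3 kcal/mol. The full step comes to a reaction energy of -56.4 kcal/mol in electronic energy between the separate, relaxed molecules of the two sides at B3LYP/6-31G(d)//B3LYP-D3(BJ)/def2-SVP in the gas phase.

Next, a different functional on that same basis set, M06-2X/6-31G(d). Here the saddle point stands at a barrier in electronic energy above the separated molecules at M06-2X/6-31G(d)//B3LYP-D3(BJ)/def2-SVP in the gas phase that comes to 10.0 kcal/mol. Going from B3LYP-D3(BJ)/def2-SVP to M06-2X/6-31G(d)//B3LYP-D3(BJ)/def2-SVP, in electronic energy in the gas phase, raises the barrier, counted from the separated molecules, by 2.5 kcal/mol. For the whole step, the entry is a reaction energy of -66.3 kcal/mol in electronic energy between the separate, relaxed molecules of the two sides at M06-2X/6-31G(d)//B3LYP-D3(BJ)/def2-SVP in the gas phase.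

Two levels remain, both on the basis set of the geometries themselves. What does PBE0-D3(BJ)/def2-SVP give? For the saddle point, I have a barrier in electronic energy above the separated molecules at PBE0-D3(BJ)/def2-SVP//B3LYP-D3(BJ)/def2-SVP in the gas phase that comes to 6.8 kcal/mol. Going from B3LYP-D3(BJ)/def2-SVP to PBE0-D3(BJ)/def2-SVP//B3LYP-D3(BJ)/def2-SVP, in electronic energy in the gas phase, moves the barrier, counted from the separated molecules, by 0.7 kcal/mol, which counts as about the same. The whole step has a reaction energy of -71.0 kcal/mol in electronic energy between the separate, relaxed molecules of the two sides at PBE0-D3(BJ)/def2-SVP//B3LYP-D3(BJ)/def2-SVP in the gas phase.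

One level is left. For the whole step, this one has a reaction energy of -67.9 kcal/mol in electronic energy between the separate, relaxed molecules of the two sides at ωB97X-D/def2-SVP//B3LYP-D3(BJ)/def2-SVP in the gas phase. Its saddle point sits at a barrier in electronic energy above the separated molecules at ωB97X-D/def2-SVP//B3LYP-D3(BJ)/def2-SVP in the gas phase that comes to 11.5 kcal/mol. Going from B3LYP-D3(BJ)/def2-SVP to ωB97X-D/def2-SVP//B3LYP-D3(BJ)/def2-SVP, in electronic energy in the gas phase, raises the barrier, counted from the separated molecules, by 4.0 kcal/mol. Outside that comparison, ωB97M-V/def2-TZVP, which benchmarks usually find more accurate, gives this step a barrier of 12.7 kcal/mol and a reaction energy of -61.0 kcal/mol on the same geometries.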